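`CC(C)c1cnc[c:1]([N:8]=[N+:5]=[N-:3])[n:2]1`

The six-membered ring holds two nitrogen atoms, and one of them, N2, is a reacting centre. N2 is bonded to C1 and to the ring carbon that bears the isopropyl group. C1 carries the azide group through N8, and the chain runs on through N5 to the terminal N3. The step as drawn is `CC(C)c1cnc[c:1]([N:8]=[N+:5]=[N-:3])[n:2]1>>CC(C)c1cnc[c:1]2[n:8][n:5][n:3][n:2]12`. The N2-N3 bond forms, and the chain closes back onto the ring. The product has a five-membered ring fused to the six-membered ring. As drawn, from left to right, this step is an azide-tetrazole ring closure.

From the structures one would expect two costs on the way to the saddle point. The azide should have to bend away from its linear shape, and the ring should be partly disturbed as N2 donates its lone pair. The forecaster thought that a weakly basic ring nitrogen should raise the barrier slightly. The forecaster reasoned that the place of the azide beside N2 would keep the geometric cost low. The new sigma bond and the tetrazole ring should outweigh what the azide gives up. The forecaster concluded that the closure would release energy.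

One convention now covers the energies. The level is ωB97M-V/def2-TZVP//B3LYP-D3(BJ)/def2-SVP in the gas phase, the energies are given in electronic energy and a barrier is counted from the reactant at its lowest located minimum, unless something else is named. For the climb to the saddle point, the calculation finds a barrier of 20.2 kcal/mol at ωB97M-V/def2-TZVP//B3LYP-D3(BJ)/def2-SVP in the gas phase, in electronic energy, above the reactant at its lowest located minimum. The blind forecast of 22.0 kcal/mol for the barrier in electronic energy above the reactant at its lowest located minimum at ωB97M-V/def2-TZVP//B3LYP-D3(BJ)/def2-SVP in the gas phase came out 1.8 kcal/mol too high, which counts as a hit.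

The path offers a second starting point at its own reactant end. From there the climb comes out as a barrier of 20.2 kcal/mol at ωB97M-V/def2-TZVP//B3LYP-D3(BJ)/def2-SVP in the gas phase, in electronic energy, above the minimum at the reactant end of the path.

The next variable is the level of theory, with the geometries kept. The barrier in electronic energy above the reactant at its lowest located minimum in the gas phase, always with the saddle point and the minima on both sides as optimised at B3LYP-D3(BJ)/def2-SVP, comes to 20.5 kcal/mol at B3LYP-D3(BJ)/def2-SVP, 17.3 kcal/mol at B3LYP-D3(BJ)/6-31G(d), 22.1 kcal/mol at M06-2X/6-311+G(d,p), 20.9 kcal/mol at ωB97X-D/6-311+G(d,p) and 20.2 kcal/mol at ωB97M-V/def2-TZVP. Each of these values can be held against the level of the geometry itself. Set against B3LYP-D3(BJ)/def2-SVP, B3LYP-D3(BJ)/6-31G(d)//B3LYP-D3(BJ)/def2-SVP lowers the barrier, counted from the reactant at its lowest located minimum, by 3.2 kcal/mol; both barriers are in electronic energy in the gas phase. Next comes the first of the range-separated and meta-hybrid comparisons: set against B3LYP-D3(BJ)/def2-SVP, M06-2X/6-311+G(d,p)//B3LYP-D3(BJ)/def2-SVP raises the barrier, counted from the reactant at its lowest located minimum, by 1.6 kcal/mol; both barriers are in electronic energy in the gas phase. The remaining comparison is this one: set against B3LYP-D3(BJ)/def2-SVP, ωB97X-D/6-311+G(d,p)//B3LYP-D3(BJ)/def2-SVP moves the barrier, counted from the reactant at its lowest located minimum, by 0.4 kcal/mol: the two values count as about the same; both barriers are in electronic energy in the gas phase.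

The barrier, counted from the reactant at its lowest located minimum, falls by 1.1 kcal/mol on the way from the gas phase into a conductor-like polarizable continuum model of acetonitrile, at B3LYP-D3(BJ)/def2-SVP, in electronic energy; the barrier, counted from the reactant at its lowest located minimum, falls by 2.0 kcal/mol on the way from the gas phase into the SMD (solvation model based on density) continuum model of acetonitrile, at B3LYP-D3(BJ)/def2-SVP, in electronic energy. For the second solvent, the barrier, counted from the reactant at its lowest located minimum, moves by 0.6 kcal/mol on the way from the gas phase into a conductor-like polarizable continuum model of toluene, at B3LYP-D3(BJ)/def2-SVP, in electronic energy: the two values count as about the same; the barrier, counted from the reactant at its lowest located minimum, falls by 1.3 kcal/mol on the way from the gas phase into the SMD (solvation model based on density) continuum model of toluene, at B3LYP-D3(BJ)/def2-SVP, in electronic energy.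

What remains is where the step leads. The closure has a reaction energy of -3.5 kcal/mol at ωB97M-V/def2-TZVP//B3LYP-D3(BJ)/def2-SVP in the gas phase, in electronic energy, between the reactant and the product, each at its lowest located minimum. The path has a reaction energy of -3.5 kcal/mol at ωB97M-V/def2-TZVP//B3LYP-D3(BJ)/def2-SVP in the gas phase, in electronic energy, between the minima at the two ends of the path. The same path also has a reaction energy of 1.8 kcal/mol at B3LYP-D3(BJ)/def2-SVP in the gas phase, in electronic energy, between the minima at the two ends of the path. The blind forecast of -6.0 kcal/mol for the reaction energy in electronic energy between the reactant and the product, each at its lowest located minimum at ωB97M-V/def2-TZVP//B3LYP-D3(BJ)/def2-SVP in the gas phase came out 2.5 kcal/mol too low.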